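The question: for the step `CC[N+:4](=[CH2:9])[O-:3].C[C:1](C(F)(F)F)=[CH2:6]>>CC[N:4]1[CH2:9][CH2:6][C@@:1](C)(C(F)(F)F)[O:3]1`, what sits at the reacting atoms, which bonds change, and where does the shift of its barrier stand in its class?

The nitrone carries an ethyl group on N4, which bears the positive formal charge and is double-bonded to the methylene end C9, while O3, singly bonded to N4, bears the negative formal charge. In the alkene, C1 carries a methyl group and a trifluoromethyl group, and its double bond runs to the methylene end C6. The step drawn here, read from left to right, is a 1,3-dipolar cycloaddition of a nitrone to an alkene.

The new bond C9-C6 joins the two methylene ends, and the new bond O3-C1 joins the oxygen of the nitrone to the substituted alkene carbon. C9-N4 drops to a single bond, and C6-C1 drops to a single bond. The product is a five-membered ring with no formal charges, running N4, C9, C6, C1, O3, and C1 is a stereocentre in it. At the saddle point the reacting atoms form a ring of five atoms, and its shape is exo, with the methyl group as reference group.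

As its zero a barrier has the separated molecules; no structure was relaxed in a solvent model: each such model acts on the gas-phase geometries as they are; one level serves throughout, B3LYP-D3(BJ)/def2-SVP, and the energies are electronic. For this step the calculation gives a barrier of 6.7 kcal/mol in a conductor-like polarizable continuum model of acetonitrile and of 5.5 kcal/mol in the SMD (solvation model based on density) continuum model of acetonitrile; that makes a shift of -1.2 kcal/mol. In the class as counted, 513 steps, the barrier shifts by a median of -0.6 kcal/mol, in eight of ten steps by -1.0 kcal/mol to -0.1 kcal/mol; this step, itself counted, lies below that span. Turning to a further step of this class, take 0.6 kcal/mol off its barrier in the conductor-like model of acetonitrile to estimate the one in the SMD model of acetonitrile; that estimate has a margin of 0.5 kcal/mol (so far does the span reach from its median); no error of a continuum model is in that margin, only the spread of the shift; with 0.5 kcal/mol of margin on 0.6 kcal/mol, eight cases of ten share the sign of the shift, while its size runs from -1.0 kcal/mol to -0.1 kcal/mol. For the step at hand, 6.7 kcal/mol less 0.6 kcal/mol gives 6.1 kcal/mol; in the SMD model of acetonitrile the calculation finds 5.5 kcal/mol, and that leaves 0.6 kcal/mol, outside the margin; with nothing taken off the gap would be 1.2 kcal/mol.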